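`CC(C)(C)[CH:5]=[C:3]=O.CC(Cl)=[C:6]=[O:4]`

C5-C6 and C3-O4 are the two bonds that have to be made in `CC(C)(C)[CH:5]=[C:3]=O.CC(Cl)=[C:6]=[O:4]>>C/C(Cl)=[C:6]1/[C@H:5](C(C)(C)C)[C:3](=O)[O:4]1`. As drawn, from left to right, this step is a [2+2] cycloaddition of two ketenes to a 4-alkylidene beta-lactone (the diketene type). The left-hand molecule is a ketene whose terminal carbon C5 bears a hydrogen and a tert-butyl group and is double-bonded to C3, the central carbon, which carries the ketene oxygen. The right-hand molecule is a ketene too: its central carbon C6 is double-bonded to O4 on one side and, on the other, to a carbon bearing a chlorine and a methyl group. The product side holds one molecule with a four-membered ring. The new C5-C6 bond joins the tert-butyl-bearing end of the left-hand ketene to the central carbon of the right-hand one. The new C3-O4 bond joins the central carbon of the left-hand ketene to the oxygen of the right-hand one. C5-C3 drops to a single bond, and C6-O4 drops to a single bond. C3 is now a carbonyl carbon. The drawing fixes the exocyclic double bond on C6, with the chlorine on the side of C5 and the methyl group on the side of O4. C5 is a stereocentre, drawn in one configuration. The comparison is of electronic energies in the gas phase; one set of geometries, optimised at B3LYP-D3(BJ)/def2-SVP, serves both levels; a reaction energy is the difference between the separate, relaxed molecules of the two sides. From B3LYP-D3(BJ)/def2-SVP to B3LYP-D3(BJ)/def2-TZVP this step's reaction energy goes from -39.6 kcal/mol to -31.7 kcal/mol; the shift is +7.9 kcal/mol. For this class (134 counted steps), the shift has a median of +6.4 kcal/mol, eight of ten from +5.9 kcal/mol to +7.2 kcal/mol; among those counted, this step lies over that span. On a further step of the class, add 6.4 kcal/mol to its reaction energy at B3LYP-D3(BJ)/def2-SVP to estimate the one at B3LYP-D3(BJ)/def2-TZVP, usually to within 0.8 kcal/mol, that span's farthest reach from its median; what the margin covers is the shift's spread among the counted steps, not the error of either level. Applied to this step, the rule turns -39.6 kcal/mol into -33.2 kcal/mol (plus 6.4 kcal/mol); at B3LYP-D3(BJ)/def2-TZVP the calculation gives -31.7 kcal/mol; the difference, 1.5 kcal/mol, is outside the margin.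

How often such an estimate holds was counted on some computed cases of the class; for further cases it may hold less often.

On the same geometries the more reliable ωB97M-V/def2-TZVP gives this step a reaction energy of -39.2 kcal/mol.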